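Which bonds have to be made here, and which have to be broken? You can read them off the step as drawn: `CCC(=O)[N-:5][N+:4](C)=[CH2:6].Br[C:9]#[CH:2]>>CCC(=O)[N:5]1[N:4](C)[CH2:6][CH:2]=[C:9]1Br`. As drawn, from left to right, this step is a 1,3-dipolar cycloaddition of an azomethine imine to an alkyne.

Two bonds form, C6-C2 and N5-C9. Does any bond break outright? None does, but two other bonds change their order on the way across. C6-N4, the double bond of the azomethine imine, drops to a single bond. C2-C9, the triple bond of the alkyne, is a double bond on the product side.

What do you have on the left? The azomethine imine is a single molecule with no net charge, and it carries two formal charges on adjacent atoms: plus on N4, minus on N5. C6 is its methylene end. N4 bears a methyl group. N5 bears a propanoyl group, attached through the carbonyl carbon. The alkyne is a two-carbon molecule with a hydrogen on C2 and the bromine on C9.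

Which end meets which? C6, the methylene end, bonds to the hydrogen-bearing C2, and N5 bonds to the bromine-bearing C9.

What do you have on the right? You have one molecule, and it has no formal charges at all. It contains a five-membered ring made of two adjacent nitrogens and three carbons.

The class is one in which two molecules become one; a reaction energy here is the product side's energy less the reactant side's, taken between the separate, relaxed molecules of the two sides; a single level serves throughout, B3LYP-D3(BJ)/def2-SVP in the gas phase, for geometries and harmonic frequencies too. A correction of +3.9 kcal/mol leads from this step's reaction energy of -65.5 kcal/mol in electronic energy to -61.6 kcal/mol with zero-point energy. Every vibration keeps some energy even at absolute zero, its zero-point energy; one molecule made from two has more vibrations than the two had together. Over 22,029 computed steps of every class in which two molecules become one (up to 28 non-hydrogen atoms), around a median of +4.5 kcal/mol, four in five of the corrections lie from +3.4 kcal/mol to +5.6 kcal/mol; for a step whose class is not counted, that gives: electronic reaction energy plus 4.5 kcal/mol, margin 1.1 kcal/mol. That count is mostly of cycloadditions, though, and a whole class of any kind can lie outside its margin. Narrowed to this class (137 counted steps) the median correction is +4.4 kcal/mol and four in five fall between +4.0 kcal/mol and +4.7 kcal/mol; the step told here stands under that range. For a further step of the class: add 4.4 kcal/mol to its electronic reaction energy to obtain the one with zero-point energy; margin 0.4 kcal/mol, that range's farthest reach from its median; neither margin says how accurate a reaction energy is at this level: each measures the spread of the correction. Here the rule by the count of molecules yields -61.0 kcal/mol and the calculation -61.6 kcal/mol: a gap of 0.6 kcal/mol, inside that rule's margin of 1.1 kcal/mol. With the class known, -65.5 kcal/mol plus 4.4 kcal/mol comes to -61.1 kcal/mol, which leaves 0.5 kcal/mol to the computed -61.6 kcal/mol, outside the class's margin of 0.4 kcal/mol; the nearer estimate is the class's.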